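The forecaster could see the two drawn structures, the list of bonds that change, and the method to be used; it could see no energy, no length and no bond order. The reactant `C[C-:9]=[N+:5]=[N:6][C:2](O)=[C:3](C)C` is an open chain of five reacting atoms running from C9 through N5, N6 and C2 to C3. C9 carries a methyl group and the formal negative charge, N5 the formal positive charge, C2 a hydroxyl group, and C3 two methyl groups. In the product `C[C:9]1=[N:5][N:6]=[C:2](O)[C:3]1(C)C` the two ends of this chain are joined. C3-C9 forms, and a ring of five atoms closes. As drawn, C3-C2 and N6-N5 drop to single bonds and C2-N6 rises to a double bond.

The forecaster reasoned that this is an electrocyclic ring closure of a dipolar chain in which a single bond forms and none breaks. It reasoned that the two chain ends carry complementary charges, so that bringing them toward each other should cost little. The two methyl groups on C3 were thought to help the closure. The methyl group on C9 was expected to add only marginally to the barrier. The forecaster argued that a carbon-carbon single bond is won at the price of some delocalization, so that energy should be released. It inferred that the transition state would therefore come early, and that the forming bond should still be long there.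

The calculation can now be consulted, beginning with geometry. At the saddle point the reacting atoms form the ring of five atoms, and the calculation gives C3-C9 measuring 2.61 Å at the transition state. The end of the path shows C3-C9 measuring 1.52 Å at the product end of the path. For the electronic side a convention is needed: the bond orders are of Wiberg's kind, in the IAO basis and the charges are IAO charges, at B3LYP-D3(BJ)/def2-SVP. The calculation gives a bond order of 0.27 for C3-C9 at the transition state, and C3-C9 stands at 23% of its change in bond order. Within the chain it gives a bond order of 1.40 for C3-C2 and a bond order of 1.29 for C2-N6. The two remaining bonds of the chain show a bond order of 2.06 for C9-N5 and a bond order of 1.32 for N6-N5. On the chain ends the calculation places 0.05 e on C9 and -0.09 e on C3. As for the course of the closure, along the path the bonds change in one stage.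

The energies come next, and their convention is stated once: energies are given in electronic energy at ωB97M-V/def2-TZVP//B3LYP-D3(BJ)/def2-SVP in the gas phase, unless something else is named, and a barrier is counted from the minimum at the reactant end of the path. The calculation gives a barrier of 15.1 kcal/mol in electronic energy above the minimum at the reactant end of the path at ωB97M-V/def2-TZVP//B3LYP-D3(BJ)/def2-SVP in the gas phase. For the whole step it gives a reaction energy of -57.1 kcal/mol in electronic energy between the minima at the two ends of the path at ωB97M-V/def2-TZVP//B3LYP-D3(BJ)/def2-SVP in the gas phase.

The verdicts can be taken item by item. On the barrier: the blind forecast of 14.0 kcal/mol for the barrier in electronic energy above the minimum at the reactant end of the path at ωB97M-V/def2-TZVP//B3LYP-D3(BJ)/def2-SVP in the gas phase came out 1.1 kcal/mol too low, which counts as a hit. On the position of the saddle point: the blind forecast that the transition state would be early holds: the saddle point is early. On the length of the new bond: the blind forecast of 2.25 Å for C3-C9 at the transition state came out 0.36 Å too short.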